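Look at which groups sit on the reacting atoms in this step: `O=C1CC[N+:7](=[CH2:9])[N-:8]1.C/[CH:2]=[CH:4]\CC#N>>C[C@H:2]1[N:8]2C(=O)CC[N:7]2[CH2:9][C@H:4]1CC#N`. N7 carries the methylene carbon C9 and a formal positive charge. N8 beside it carries a formal negative charge and the ring carbonyl group. On the other partner, C2 bears a methyl group and C4 a cyanomethyl group, and the two are joined by a cis double bond.

The step drawn here, read from left to right, is a 1,3-dipolar cycloaddition of an azomethine imine to an alkene.

Which bonds change? Two bonds form, C9-C4 and N8-C2. C9-N7 drops to a single bond, and so does C4-C2.

What barrier would you expect from these structures? The forecaster judged the alkene essentially unactivated. The forecaster reasoned that the cyano group would act only weakly through induction from one carbon away. It expected no strong donor-acceptor pairing, so the dipole's own reactivity would have to carry the reaction. It expected a barrier somewhat above that of a terminal alkene, because a cis-disubstituted alkene would be more encumbered.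

And the energy of the whole step? The forecaster expected the step to release energy, since two pi bonds would be traded for two sigma bonds. It reasoned that the charge-separated dipole would be quenched into a neutral bicycle. It expected the fused bicycle to cost something against that.

Now to the calculation: the level is ωB97M-V/def2-TZVP//B3LYP-D3(BJ)/def2-SVP in the gas phase, the energies are given in electronic energy and a barrier is counted from the separated molecules, unless something else is named. So how high is the pass? The saddle point has a barrier of 10.9 kcal/mol above the separated molecules, in electronic energy at ωB97M-V/def2-TZVP//B3LYP-D3(BJ)/def2-SVP in the gas phase. On that height, the blind forecast of 23.0 kcal/mol for the barrier in electronic energy above the separated molecules at ωB97M-V/def2-TZVP//B3LYP-D3(BJ)/def2-SVP in the gas phase was 12.1 kcal/mol too high.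

What do you see as you go from one kind of energy to the next? First comes a barrier of 12.8 kcal/mol above the separated molecules, in electronic energy with zero-point energy at ωB97M-V/def2-TZVP//B3LYP-D3(BJ)/def2-SVP in the gas phase. Next stands a barrier of 12.0 kcal/mol above the separated molecules, in enthalpy at ωB97M-V/def2-TZVP//B3LYP-D3(BJ)/def2-SVP in the gas phase. Then you meet a barrier of 27.1 kcal/mol above the separated molecules, in free energy (harmonic, 1 atm) at ωB97M-V/def2-TZVP//B3LYP-D3(BJ)/def2-SVP in the gas phase. A change in the treatment of the low modes brings you to a barrier of 27.1 kcal/mol above the separated molecules, in free energy (low modes after Grimme, 1 atm) at ωB97M-V/def2-TZVP//B3LYP-D3(BJ)/def2-SVP in the gas phase.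

The standard state of a free energy for dissolved species is the reference concentration at which every species is counted. Moving to that reference gives a barrier of 25.2 kcal/mol above the separated molecules, in free energy (harmonic, 1 M) at ωB97M-V/def2-TZVP//B3LYP-D3(BJ)/def2-SVP in the gas phase. Its counterpart is a barrier of 25.2 kcal/mol above the separated molecules, in free energy (low modes after Grimme, 1 M) at ωB97M-V/def2-TZVP//B3LYP-D3(BJ)/def2-SVP in the gas phase.

Where does the step lead? The smaller basis gives a reaction energy that comes to -29.2 kcal/mol between the minima at the two ends of the path, in electronic energy at B3LYP-D3(BJ)/def2-SVP in the gas phase. The path has a reaction energy that comes to -33.1 kcal/mol between the minima at the two ends of the path, in electronic energy at ωB97M-V/def2-TZVP//B3LYP-D3(BJ)/def2-SVP in the gas phase. The step shows a reaction energy that comes to -47.3 kcal/mol between the separate, relaxed molecules of the two sides, in electronic energy at ωB97M-V/def2-TZVP//B3LYP-D3(BJ)/def2-SVP in the gas phase. The blind forecast of -36.0 kcal/mol for the reaction energy in electronic energy between the separate, relaxed molecules of the two sides at ωB97M-V/def2-TZVP//B3LYP-D3(BJ)/def2-SVP in the gas phase was 11.3 kcal/mol too high. This step's numbers are for its endo transition state, which lies above the exo one.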